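`[H]/[N:9]=[CH:5]/C.C[C:1](O)([OH:8])[CH2:4]N`

Making C5-C4 and N9-H8 and breaking C4-C1 and H8-O8 in `[H]/[N:9]=[CH:5]/C.C[C:1](O)([OH:8])[CH2:4]N>>C[C:1](O)=[O:8].C[CH:5]([NH2:9])[CH2:4]N`: how high is the barrier of this step, and what margin belongs on a further step of its class? The steps classed with this one are steps that start from two molecules, taken from a public data set and computed anew; they share one pattern of bonds with it: a carbon-carbon bond forms, a hydrogen-nitrogen bond forms, a carbon-carbon bond breaks, a hydrogen-oxygen bond breaks, a carbon-oxygen single bond becomes a double bond and a carbon-nitrogen double bond becomes a single bond. The sorting looks at the changing bonds and at which of them share an atom, at nothing beyond in the molecules; the members hold up to 10 non-hydrogen atoms. One molecule, `[H]/[N:9]=[CH:5]/C`, is an imine: C5 carries one hydrogen and a methyl group and is double bonded to N9, and N9 carries one hydrogen. The other molecule, `C[C:1](O)([OH:8])[CH2:4]N`, is a geminal diol: C1 carries a methyl group, two hydroxyl groups and the methylene carbon C4, and C4 carries an amino group. One of the two hydroxyl groups is O8 with its hydrogen H8; the other hydroxyl group plays no part in the list of changing bonds. On the imine, N9 takes H8 from O8, and C5 takes C4 from C1. C1-O8 rises to a double bond, and C5-N9 drops to a single bond. At the saddle point the reacting atoms C1, O8, H8, N9, C5 and C4 make up a ring of six atoms. The product `C[C:1](=[O:8])O` is acetic acid, in which C1 now bears a methyl group, a hydroxyl group and the double-bonded O8. The product `C[CH:5]([NH2:9])[CH2:4]N` is a diamine, in which C5 now bears a hydrogen, a methyl group, C4 and the amino nitrogen N9, with the former H8 on N9. Both barriers count from the separated molecules, at B3LYP-D3(BJ)/def2-SVP, with geometries and harmonic frequencies of that level, as ideal gases at 298.15 K and 1 atm each; in this class two molecules meet at the saddle point. A free energy of activation holds more than the electronic barrier: the changes in zero-point energy and thermal enthalpy, and the entropy change times minus the temperature. In free energy the barrier of this step reads 64.8 kcal/mol, in electronic energy 53.9 kcal/mol: they differ by the correction, +10.9 kcal/mol. +12.5 kcal/mol is the entropy term by itself: where two molecules moved and turned freely, one unit does so at the saddle point, and the rest has become vibration. 129 steps of the class are counted: their median correction is +11.1 kcal/mol, and four of five run from +9.9 kcal/mol to +12.4 kcal/mol; this step's correction lies inside that range. A margin of 1.3 kcal/mol around the electronic barrier plus 11.1 kcal/mol took in at least four in five of these steps: keep it for a further step. 53.9 kcal/mol plus 11.1 kcal/mol makes 65.0 kcal/mol; computed: 64.8 kcal/mol; the gap, 0.2 kcal/mol, lies inside the margin. This step's electronic barrier is better taken from ωB97M-V/def2-TZVP, which on the same geometries gives 68.1 kcal/mol.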